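In `C=C[C:2](C)=[C:4]=O.C1[CH:5]=[CH:8]1>>C=C[C@:2]1(C)[C:4](=O)[C@H:5]2C[C@@H:8]12`, C2, the ketene carbon remote from oxygen, carries a methyl group and a vinyl group, while C5 and C8, the two alkene carbons of the cyclopropene, carry one hydrogen each, and the remaining ring member is a methylene carbon. As drawn, from left to right, this step is a [2+2] cycloaddition of a ketene with an alkene to a cyclobutanone. On the left stand two molecules: the ketene, with C4 doubly bonded to C2 and to oxygen, and the cyclopropene, with its double bond between C5 and C8. On the right stands one molecule, `C=C[C@:2]1(C)[C:4](=O)[C@H:5]2C[C@H:8]21`, a cyclobutanone fused to a cyclopropane. The new bonds are C2-C8 and C4-C5. C2-C4 drops to a single bond, C5-C8 drops to a single bond, and no bond is gone. C4 is the carbonyl carbon of the product, flanked by C2 and C5. C5 and C8 are the fusion atoms, each joined to the methylene carbon, and the drawing fixes the configuration at C2, C5 and C8. Reaction energies are differences between the separate, relaxed molecules of the two sides; the geometries come from B3LYP-D3(BJ)/def2-SVP and stay the same at both levels; the energies are electronic, in the gas phase. From M06-2X/def2-TZVP to ωB97M-V/def2-TZVP this step's reaction energy goes from -47.6 kcal/mol to -51.7 kcal/mol: the reaction energy shifts by -4.1 kcal/mol. Over 85 counted steps of this class, the shift has its median at -2.9 kcal/mol; -3.6 kcal/mol to -2.5 kcal/mol holds eight of ten; this step, one of those counted, lies under that span. On a further step of the class, take 2.9 kcal/mol off its reaction energy at M06-2X/def2-TZVP to estimate the one at ωB97M-V/def2-TZVP; 0.7 kcal/mol is the margin, as far as that span reaches from the median; such a margin covers the move from one level to the other and says nothing of the error left at the second. This step by the rule: -47.6 kcal/mol less 2.9 kcal/mol comes to -50.5 kcal/mol, where ωB97M-V/def2-TZVP gives -51.7 kcal/mol; the difference, 1.2 kcal/mol, is outside the margin.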